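In the alkyne `CCOC[C:7]#[CH:1]`, ethyl propargyl ether, the terminal carbon C1 bears one hydrogen, and the internal carbon C7 bears a methylene group joined through oxygen to an ethyl group. In `C[BH:3]C`, dimethylborane, B3 bears two methyl groups and the hydrogen H3. The product drawn is the alkenylborane `CCOC/[CH:7]=[CH:1]/[B:3](C)C`. The step drawn here, read from left to right, is a hydroboration of an alkyne by a free monomeric borane, boron and hydrogen adding to one side over four centres. On the product side C1-B3 and C7-H3 are new bonds, and B3-H3 is gone: H3 passes from B3 to C7. The triple bond C1-C7 of the alkyne is drawn as a double bond in the product. Across that double bond, the dimethylboryl group on C1 and the ethoxymethyl group on C7 are drawn trans, which places B3 and H3 cis. In the product B3 is bound to three carbons: C1 and the two methyl carbons. Both levels are run on one set of geometries, from B3LYP-D3(BJ)/def2-SVP; all energies are electronic energies in the gas phase; by reaction energy is meant the difference between the separate, relaxed molecules of the two sides. The reaction energy of this step is -55.4 kcal/mol at B3LYP-D3(BJ)/def2-SVP, -51.1 kcal/mol at B3LYP-D3(BJ)/def2-TZVP, a shift of +4.3 kcal/mol. Within the class, over 104 counted steps, the shift has a median of +4.4 kcal/mol, eight of ten from +4.0 kcal/mol to +5.3 kcal/mol; among those counted, this step lies inside that span. With a further step of this class in hand, the class's rule gives its reaction energy at B3LYP-D3(BJ)/def2-TZVP as the one at B3LYP-D3(BJ)/def2-SVP plus 4.4 kcal/mol, usually to within 0.9 kcal/mol, as far as that span reaches from the median; it is the shift's spread that the margin measures: how near either level comes to the true value is another matter. On this step: -55.4 kcal/mol plus 4.4 kcal/mol gives -51.0 kcal/mol; the calculation at B3LYP-D3(BJ)/def2-TZVP has -51.1 kcal/mol; 0.1 kcal/mol apart, inside the margin.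

How often such an estimate holds was counted on some computed cases of the class; for further cases it may hold less often.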